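`C[C@H:5]1[CH:9]=[C:2](C=O)[CH2:7][C:6]1=[O:8]>>C/[CH:5]=[CH:9]/[C:2](C=O)=[CH2:7].[C-:6]#[O+:8]`

`C[C@@H:5]1[CH:9]=[C:2](c2ccccc2F)[CH2:7][C:6]1=[O:8]>>C/[CH:5]=[CH:9]/[C:2](c1ccccc1F)=[CH2:7].[C-:6]#[O+:8]`

The two reactions drawn here belong to one class: read from left to right, each is a cheletropic loss of carbon monoxide from a cyclic ketone to a diene.

In both reactions the reactant is a five-membered cyclic ketone with one carbon-carbon double bond in the ring and a methyl group on a ring carbon. The ring runs from C6 through C5, C9, C2 and C7 back to C6. C6 is the carbonyl carbon and carries O8. C5 bears the methyl group and one hydrogen, C9 and C2 are joined by the ring double bond, and C7 is a methylene carbon. In both reactions C5-C6 and C7-C6 break, and no bond forms between atoms that are apart in the reactant. C5-C9 rises to a double bond, C2-C7 rises to a double bond, C6-O8 rises to a triple bond, and C9-C2 drops to a single bond. C6 and O8 leave the ring as carbon monoxide. The one group that differs stands on C2: a formyl group in the formyl member, a 2-fluorophenyl group in the 2-fluorophenyl member. C2 keeps its three neighbours; it stands in two of the bonds that change order and is bonded directly to C7, which loses its bond to C6. The other product of each member is an open-chain diene with C7 as its methylene end and C5 as the end bearing the methyl group, and it keeps the group on C2.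

A gap is called only where it is larger than 1.0 kcal/mol; a barrier means, for both members, the height above the reactant at its lowest located minimum; the kind of energy and the medium stay the same throughout: electronic energy, in the gas phase; no structure is optimised anew for either level: the geometries are those of B3LYP-D3(BJ)/def2-SVP.

At B3LYP/def2-SVP one finds a barrier of 49.8 kcal/mol for the formyl member and of 54.6 kcal/mol for the 2-fluorophenyl member: the two lie 4.8 kcal/mol apart, and the formyl member has the lower barrier.

The formyl member's barrier stands at 49.6 kcal/mol and the 2-fluorophenyl member's at 53.9 kcal/mol at B3LYP-D3(BJ)/def2-SVP; between the two lies a gap of 4.3 kcal/mol, the formyl member being the lower.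

From B3LYP/def2-SVP to B3LYP-D3(BJ)/def2-SVP the formyl member's barrier moves by -0.2 kcal/mol and the 2-fluorophenyl member's by -0.7 kcal/mol: the gap (the 2-fluorophenyl member's barrier less the formyl member's) goes from +4.8 kcal/mol to +4.3 kcal/mol and so moves by 0.5 kcal/mol.

Across 320 counted pairs of 264 reactions in this class, the median size of a barrier's move is 1.0 kcal/mol, that of a gap's move 0.3 kcal/mol; 0.6 kcal/mol or less holds for eight of ten gaps; where the gap is called at B3LYP/def2-SVP, in 129 pairs, the order holds at B3LYP-D3(BJ)/def2-SVP in 110, turns in none and is too close to call in 19; this pair is among those counted.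

With a further pair of the class in view, the estimate of the gap at B3LYP-D3(BJ)/def2-SVP is the gap at B3LYP/def2-SVP, to within 0.6 kcal/mol in eight cases of ten; the barriers themselves move at least twice as far: 1.0 kcal/mol in the median against 0.3 kcal/mol; these numbers are on the change of level alone, not on how true either level is.

This pair's own move of the gap, 0.5 kcal/mol, lies within the 0.6 kcal/mol of eight in ten; the pair's order holds: the formyl member has the lower barrier at B3LYP/def2-SVP and at B3LYP-D3(BJ)/def2-SVP.

How often such an estimate holds was counted on some computed cases of the class; for further cases it may hold less often.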